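How high is the barrier in `c1cc(-c2oc(cc2)-c2ccc([C@@H](NC(C)C)N)cc2)ccc1[C@@H](N)[N:3](C(C)C)CCC[CH2:1][Br:7]>>c1(-c2ccc(-c3ccc([C@H]([N+:3]4([CH2:1]CCC4)C(C)C)N)cc3)o2)ccc([C@H](N)NC(C)C)cc1.[Br-:7]`, and what lengths do N3-C1 and C1-Br7 have at the transition state?

The forecaster reasoned from the structures alone that a neutral molecule would become a separated cation and anion in the gas phase. It reasoned that internal electrostatics alone would have to pay for that separation. That should give a strongly polar transition state with C1-Br7 well stretched. The forecaster thought a five-membered ring closure would be favourable, and it judged the entropic penalty small next to a bimolecular case. The tether was thought to keep the attack angle somewhat short of linear at a small cost.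

The forecaster expected the isopropyl group and the branched benzylic carbon on N3 to repel C1 as N3 became quaternary, and it reasoned that this would raise the barrier. It also judged that this repulsion might leave the forming bond slightly longer than in an unhindered amine. The neighbouring amino group should offer a weak contact to the departing bromide and offset part of that cost. The same amino group should also reduce the nucleophilicity of N3 a little by induction. The aryl and furan system might help only weakly with the developing charge. The forecaster concluded with one figure for the barrier and one length for each of the two bonds, and it pictured N3-C1 as fairly well formed at the saddle point.

Now let us go through the calculation, one item at a time.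

In kind, the step is a ring closure in which an amine expels bromide from its own chain.

The source of both energies and geometries is OrbMol v2, a neural network potential.

Gas-phase free energy (low modes treated after Grimme, 298 K, 1 atm) is meant, counted from the minimum on the reactant side.

GFN2-xTB yielded the bond orders, of Wiberg's kind.

For this ring closure the calculation assigns a barrier of 29.0 kcal/mol. The blind forecast of 23.0 kcal/mol for the barrier proved 6.0 kcal/mol too low. The path was traced from one initial conformer.

For the step as a whole, the calculation reports a reaction energy of 5.8 kcal/mol, from the first minimum to the last, with the products still together as an ion pair.

Next come the two bonds, each in its turn. N3-C1 closes the ring. To the right of the arrow, the optimised ring has N3-C1 at 1.53 Å at the product end of the path. The saddle point shows an N3-C1 bond order of 0.32 at the saddle and N3-C1 at 2.07 Å at the saddle. The forecast of 2.08 Å for N3-C1 turned out 0.01 Å too long.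

C1-Br7 breaks. To the left of the arrow, the optimised chain has C1-Br7 of length 1.96 Å in the path's first minimum. The saddle point shows a C1-Br7 bond order of 0.55 in the transition state and C1-Br7 at 2.50 Å at the saddle point. The forecast of 2.60 Å for C1-Br7 came out 0.10 Å too long. The potential approximates ωB97M-V in def2-TZVPD. The uphill reaction energy belongs to the gas phase. A polar solvent stabilises the ammonium and bromide ions, and there such a ring closure runs downhill.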